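Start with what sits on the atoms that react in `CC(C)/[CH:7]=[S+:9]/[O-:2].O=C(C(F)(F)F)[CH:3]=[CH2:6]>>CC(C)[C@@H:7]1[S:9][O:2][C@@H:3](C(=O)C(F)(F)F)[CH2:6]1`. On the left, C7 carries an isopropyl group and one hydrogen, and it is doubly bonded to S9. S9 bears a formal positive charge. O2 is singly bonded to S9 and bears a formal negative charge, so C7, S9 and O2 make a chain of three atoms with the charge pair at its sulfur and oxygen end. The other partner has its double bond between C3 and C6. C6 is a bare methylene end with two hydrogens. C3 carries one hydrogen and the trifluoroacetyl group, a carbonyl carbon with a trifluoromethyl group on it. That carbonyl gains no new bond anywhere in the drawing.

Now read the right-hand side. The two ends of the chain are joined to the two alkene carbons: C7 to C6, and O2 to C3. The methylene end thus ends up on the carbon with the isopropyl group, and the carbon with the trifluoroacetyl group ends up on oxygen. The product is a saturated ring of five atoms, running C7, S9, O2, C3, C6 and back to C7, with sulfur and oxygen next to each other. Both formal charges are gone from the drawing, and S9 now has two single bonds. C7 and C3 are stereocentres as drawn. All of this happens in one step. At the saddle point of that step the reacting atoms form a ring of five atoms, and the transition state is exo, with the trifluoroacetyl carbonyl s-cis to the reacting C3-C6 double bond. How high is the pass?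

No structure was relaxed in a solvent: each number there rests on single points at the gas-phase geometries and is set against the gas phase; energies are electronic, at B3LYP-D3(BJ)/def2-SVP, the barrier counted from the complex of the two partners; 0.5 kcal/mol or less counts as about the same. For this ring closure the calculation gives a barrier of 13.0 kcal/mol in the gas phase. The conductor-like model lowers the barrier by 0.5 kcal/mol in acetonitrile and lowers it by 0.3 kcal/mol in toluene: both count as about the same as in the gas phase. SMD lowers the barrier by 1.1 kcal/mol in acetonitrile and lowers it by 0.7 kcal/mol in toluene. Between the conductor-like model and SMD the barrier differs most for acetonitrile: by 0.6 kcal/mol, SMD's being the lower. The charges are IAO charges. The labelled atoms are C7, S9 and O2 of the chain and C3 and C6 of the alkene: C7-C6 forms, O2-C3 forms, C7-S9 drops to a single bond, C6-C3 drops to a single bond, and S9-O2 is drawn single on both sides. At the transition state the labelled atoms bear 0.38 e less charge, signs aside, than at the reactant end of the path. In every 100 steps computed alike whose labelled atoms bear over 0.10 e less charge, signs aside, at the transition state, acetonitrile in the conductor-like model lowers the barrier in 30, raises it in 35 and leaves it about the same in 35: this step belongs to the 35 with about the same barrier; in SMD acetonitrile lowers this step's barrier. This step's gas-phase barrier is better taken from ωB97M-V/def2-TZVP, which on the same geometries gives 20.9 kcal/mol.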